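Question: for the step `CC(C)O[C:6]1=[CH:9][C@H:4]2O[C@@H:7]1[CH:2]=[CH:8]2>>CC(C)O[C:6]#[CH:9].o1[cH:4][cH:8][cH:2][cH:7]1`, what does the transition state look like, and how high is the barrier?

Seeing these structures, the forecaster thought that the furan ring on offer should drive the step. As drawn, from left to right, this step is a retro-Diels-Alder loss of an alkyne from a 7-oxanorbornadiene to a furan.

The drawing can be read atom by atom. C4 is bonded to the bridging oxygen, to C8 and to C9, and C7 is bonded to the same oxygen, to C2 and to C6. C2 and C8 share one drawn double bond, and C6 and C9 share the other. C6 also carries the isopropoxy group, which stays on it throughout. Two single bonds break, C4-C9 and C7-C6. On the product side C6 and C9 are joined by a triple bond, and the oxygen with C4, C8, C2 and C7 makes up the furan.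

The forecaster reasoned that the alkoxy group on C6 would matter in two ways. An electron-rich alkyne and an electron-rich diene should be a mismatched pair, so their adduct should be only weakly bound. The forecaster concluded that the furan ring and the alkoxy group should both ease the barrier. It reasoned that the oxygen on C6 could stabilize positive character at that carbon. The forecaster expected C7-C6 to be the more stretched bond at the transition state, while C4-C9 should stay comparatively short. The forecaster pictured both bonds as moderately stretched, and that picture should put the transition state around the middle of the path.

The geometry comes up for inspection now, beginning with the two breaking bonds, which have C4-C9 measuring 1.55 Å at the reactant end of the path and C7-C6 measuring 1.55 Å. The optimised saddle point has C4-C9 measuring 2.24 Å at the transition state. The forecast of 2.10 Å for C4-C9 was 0.14 Å too short, which counts as a hit. The other breaking bond appears in the same structure with C7-C6 measuring 2.09 Å. The forecast of 2.32 Å for C7-C6 was 0.23 Å too long. Set side by side, C7-C6 at the transition state, 2.09 Å, is shorter than C4-C9, 2.24 Å. The forecast that C7-C6 would be the more stretched bond does not hold.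

Lengths give one measure of the structure, and bond orders give a second one: by bond order is meant the Wiberg bond order in the IAO basis, by charge the IAO charge, at B3LYP-D3(BJ)/def2-SVP. For the two breaking bonds, the bond order of C4-C9 at the transition state, 0.35, and that of C7-C6, 0.39, are about the same. Around the departing ring the calculation has a C4-C8 bond order of 1.33 at the transition state, a C2-C7 bond order of 1.31 and a C8-C2 bond order of 1.53. Between the two carbons of the departing alkyne stands a C6-C9 bond order of 2.32.

How far along the path does this structure stand? C4-C9 has covered 64% of the way to its product bond order, and C7-C6 has covered 59% of the way to its product bond order. The two breaking bonds have made 61% of their change in bond order on average, and the same structure has a synchronicity of 0.96 at the transition state. Along the path the bonds change in one stage. The blind forecast that the transition state would be central does not hold: this is a late transition state.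

The energies remain to be answered. Barriers are counted from the minimum at the reactant end of the path; unless something else is named they are given in electronic energy, in the gas phase, at ωB97X-D/def2-TZVP//B3LYP-D3(BJ)/def2-SVP. Between the two ends of the path the calculation places a reaction energy in electronic energy between the minima at the two ends of the path at ωB97X-D/def2-TZVP//B3LYP-D3(BJ)/def2-SVP in the gas phase that comes to 15.7 kcal/mol.

What does a surrounding continuum do to the climb? Going from the gas phase to the SMD (solvation model based on density) continuum model of acetonitrile at B3LYP-D3(BJ)/def2-SVP, in electronic energy, raises the barrier, counted from the reactant at its lowest located minimum, by 1.1 kcal/mol. Going from the gas phase to the SMD (solvation model based on density) continuum model of toluene at B3LYP-D3(BJ)/def2-SVP, in electronic energy, raises the barrier, counted from the reactant at its lowest located minimum, by 1.2 kcal/mol.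

The last item on the exam question is the barrier itself, taken across the functionals and basis sets. Keeping the structures of the saddle point and of the minima on both sides as B3LYP-D3(BJ)/def2-SVP gave them, the barrier in electronic energy above the minimum at the reactant end of the path in the gas phase is 40.1 kcal/mol at B3LYP-D3(BJ)/def2-SVP, 41.5 kcal/mol at B3LYP/6-31G(d), 41.8 kcal/mol at B3LYP-D3(BJ)/6-31G(d), 47.3 kcal/mol at ωB97X-D/def2-SVP and 46.3 kcal/mol at ωB97X-D/def2-TZVP. The blind forecast of 25.0 kcal/mol for the barrier in electronic energy above the minimum at the reactant end of the path at ωB97X-D/def2-TZVP//B3LYP-D3(BJ)/def2-SVP in the gas phase was 21.3 kcal/mol too low.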